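Look at the reactant before anything else. It is `CCNNN`, written with labels as `N[NH:4][NH:5][CH2:7][CH3:1]`: a chain in which the carbon C1 is bonded to C7, C7 to the nitrogen N5, N5 to N4, and N4 to an end nitrogen that takes no part. N4 carries the hydrogen H4. Now look at the products, `N/[N:4]=[NH+:5]\[CH2-:7]` and `[CH4:1]`. What has happened? C1 has left the chain and has taken H4 with it. So C7-C1 breaks, N4-H4 breaks, and C1-H4 forms. In the drawing of the fragment that stays, N4-N5 rises to a double bond, C7 bears a negative formal charge and N5 a positive one.

Which atoms have to meet for this? Follow the chain from C1 through C7, N5 and N4 to H4, then close the loop from H4 to C1. The reacting atoms form a ring of five atoms at the transition state.

How high is the barrier of such a step? Before you calculate anything for this molecule, you can ask what related reactions cost. What makes them related, and how many of them are there?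

The members of the class share this much: C1-H4 forms, C7-C1 and N4-H4 break, and C7-N5 and N4-N5 change their bond order, from one reactant molecule, in the RGD1 data set, computed anew at B3LYP-D3(BJ)/def2-SVP. Nothing else is shared by rule. The numbers of the class are counted over 30 of the reactions of this class from the RGD1 data set that we have computed anew, each with a path of our own that joins its two ends.

You need a convention for the energies, and here it is: barriers are counted from the minimum at the reactant end of the path; unless something else is named they are given in electronic energy, in the gas phase, at ωB97M-V/def2-TZVP//B3LYP-D3(BJ)/def2-SVP. Over those reactions the count yields a median barrier of the class of 74.1 kcal/mol in electronic energy above the minimum at the reactant end of the path. That median is your anchor. Where does the cheap end of the spread lie? There you find a 10th-percentile barrier of the class of 63.9 kcal/mol.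

Now turn the card on our own molecule. How did it do? Here the class card's estimate of 74.3 kcal/mol for the barrier in electronic energy above the minimum at the reactant end of the path at ωB97M-V/def2-TZVP//B3LYP-D3(BJ)/def2-SVP in the gas phase, made without this reaction, came out 2.3 kcal/mol too high. And how does the card do when it is tested on its own reactions? The test yields a mean absolute error of 8.5 kcal/mol for the card's own estimate of the barrier in electronic energy (the median of the other members), each member left out in turn, and for 13% of the members the left-out estimate lies within two kcal/mol of the calculated barrier.

Next, this reaction's own energies. The calculation finds a 72.0 kcal/mol barrier in electronic energy above the minimum at the reactant end of the path at ωB97M-V/def2-TZVP//B3LYP-D3(BJ)/def2-SVP in the gas phase. What of the two ends of the path? Between them lies a reaction energy of 22.7 kcal/mol in electronic energy between the minima at the two ends of the path at ωB97M-V/def2-TZVP//B3LYP-D3(BJ)/def2-SVP in the gas phase.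

The lengths come at the end, bond by bond. Take the bond that breaks between the two carbons. For it, the class card's estimate of 2.46 Å for C7-C1 at the transition state, made without this reaction, came out exactly right, and the optimised saddle point has C7-C1 measuring 2.46 Å at the transition state. The spread of the class reaches a 90th-percentile C7-C1 length of 2.56 Å at the transition states of the class.

Then the new bond from carbon to hydrogen. Here the class card's estimate of 1.44 Å for C1-H4 at the transition state, made without this reaction, came out 0.04 Å too short; the saddle point itself has C1-H4 measuring 1.48 Å at the transition state. The class has a 90th-percentile C1-H4 length of 1.51 Å at the transition states of the class.

Now the bond from nitrogen to hydrogen. For this one the class card's estimate of 1.27 Å for N4-H4 at the transition state, made without this reaction, came out 0.04 Å too long, beside N4-H4 measuring 1.23 Å at the transition state. The class has a 10th-percentile N4-H4 length of 1.21 Å at the transition states of the class.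

Where on the path does this saddle point lie, and which of the two breaking bonds has come further? For that you need a measure of how far a bond has changed: bond orders are Wiberg bond orders in the IAO basis, at B3LYP-D3(BJ)/def2-SVP. By that measure the saddle point is central, and C7-C1 is further along than N4-H4 at the transition state.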